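Question: for the step `CC[C:8]#[N+:5][N-:9]C.c1csc([CH:3]=[O:7])c1>>CC[C:8]1=[N:5][N:9](C)[C@H:3](c2cccs2)[O:7]1`, which bonds change, what does the transition state look like, and how high is the barrier?

On the left, C8 carries an ethyl group and is drawn triple-bonded to N5, which bears the formal positive charge. N9, joined to N5, bears the formal negative charge and a methyl group. In the other molecule, C3 carries a hydrogen and a thiophene ring and is drawn double-bonded to O7.

The step drawn here, read from left to right, is a 1,3-dipolar cycloaddition of a nitrile imine to a carbonyl group.

Partner A is `CC[C:8]#[N+:5][N-:9]C`, which bears N5, C8 and N9, and partner B is `[O:7]=[CH:3]c1cccs1`, which bears C3 and O7.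

Two bonds form, C8-O7 and N9-C3, and they close a five-membered ring of C8, N5, N9, C3 and O7. In the drawing, C8-N5 goes from triple to double, and O7-C3 drops to a single bond. That leaves these questions: how long are the new bonds at the transition state, and how far has each come? Which partner gives up charge? What does it cost to bend each partner into shape, how high is the barrier, and where does the step end?

The optimised saddle point has C8-O7 at 2.13 Å and N9-C3 at 2.14 Å at the transition state. Bond orders are Wiberg bond orders in the IAO basis and charges are IAO charges, at B3LYP-D3(BJ)/def2-SVP. The bond order of N9-C3 at the transition state, 0.32, is larger than that of C8-O7, 0.22. The two bonds drawn as multiple bonds on the left appear there with a C8-N5 bond order of 2.17 at the transition state and an O7-C3 bond order of 1.54.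

Now the progress of the new bonds. C8-O7 stands at 21% of its change in bond order, and N9-C3 stands at 31% of its change in bond order. The two forming bonds have made 26% of their change in bond order on average, and this is an early transition state. Along the path the bonds change in one stage, with a synchronicity of 0.81 at the transition state.

Charge moves between the partners: partner A has given up 0.21 e of charge at the transition state, and partner B has taken up 0.21 e of charge at the transition state. At the atoms that meet in the new carbon-oxygen bond, the path runs from C8 with a charge of -0.02 e at the reactant end of the path to C8 with a charge of 0.16 e at the transition state. On the other side of that bond, it runs from O7 with a charge of -0.43 e at the reactant end of the path to O7 with a charge of -0.48 e at the transition state.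

The energies come next. Barriers are counted from the separated molecules; unless something else is named they are given in electronic energy, in the gas phase, at ωB97M-V/def2-TZVP//B3LYP-D3(BJ)/def2-SVP. For the cost of bending the partners, the electronic distortion energy of partner B at B3LYP-D3(BJ)/def2-SVP in the gas phase, 6.2 kcal/mol, is smaller than that of partner A, 16.6 kcal/mol. Against that cost, the calculation finds an electronic interaction energy of -22.1 kcal/mol between the two distorted partners at the transition state at B3LYP-D3(BJ)/def2-SVP in the gas phase.

For the height of the barrier, with the saddle point and the minima on both sides kept as optimised at B3LYP-D3(BJ)/def2-SVP, the barrier in electronic energy above the separated molecules in the gas phase comes to 8.6 kcal/mol at B3LYP/6-31G(d), 4.5 kcal/mol at ωB97X-D/6-311+G(d,p) and 3.1 kcal/mol at ωB97M-V/def2-TZVP.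

The step closes with a reaction energy of -59.1 kcal/mol in electronic energy between the separate, relaxed molecules of the two sides at ωB97M-V/def2-TZVP//B3LYP-D3(BJ)/def2-SVP in the gas phase.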